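`FC(F)(F)[C:8]([CH:1]=[CH2:2])=[CH2:4].O=C[C:3](F)=[CH2:9]`

The ring in which the bonds change holds six atoms: C1, C2, C4 and C8 of the diene `[CH2:2]=[CH:1][C:8](=[CH2:4])C(F)(F)F`, and C3 and C9 of the dienophile `[CH2:9]=[C:3](F)C=O`. C8 carries the trifluoromethyl group, and C3 carries a fluorine atom and the formyl group. The open ends of the diene are C2 and C4, and those of the dienophile are C3 and C9. C4 is bonded to C8 and stands next to the trifluoromethyl group, whereas C2 is bonded to C1.

These ends can pair in two ways. The meta pairing joins C2 to C9 and C4 to C3: `FC(F)(F)[C:8]([CH:1]=[CH2:2])=[CH2:4].O=C[C:3](F)=[CH2:9]>>O=C[C@@:3]1(F)[CH2:4][C:8](C(F)(F)F)=[CH:1][CH2:2][CH2:9]1`. The para pairing joins C2 to C3 and C4 to C9: `FC(F)(F)[C:8]([CH:1]=[CH2:2])=[CH2:4].O=C[C:3](F)=[CH2:9]>>O=C[C@:3]1(F)[CH2:2][CH:1]=[C:8](C(F)(F)F)[CH2:4][CH2:9]1`. In either pairing two bonds form. C1-C8 rises to a double bond, while C2-C1, C8-C4 and C9-C3 each drop to a single bond. Each pairing comes as an endo and an exo path: endo has the formyl group on the dienophile pointing towards the diene's two inner carbons, and exo has it pointing away from them. That makes four paths from the same starting structures. How high is the barrier on each of them? Do the meta and para pairings, or the endo and exo names, set those barriers apart?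

For the four transition states, the bond orders are of Wiberg's kind, in the IAO basis, at B3LYP-D3(BJ)/def2-SVP. How long are the two new bonds at each saddle point, and how far have they come? Among the meta paths, the optimised structure shows C2-C9 at 2.09 Å and C4-C3 at 2.51 Å at the transition state of the endo meta path, with a synchronicity of 0.65 at the transition state of the endo meta path. The two forming bonds have made 32% of their change in bond order on average at the transition state of the endo meta path.

Turning to the para pairing, the calculation has C2-C3 at 2.60 Å and C4-C9 at 2.06 Å at the transition state of the exo para path, with a synchronicity of 0.60 at the transition state of the exo para path. The two forming bonds have made 32% of their change in bond order on average at the transition state of the exo para path. Its partner path shows C2-C3 at 2.60 Å and C4-C9 at 2.06 Å at the transition state of the endo para path, with a synchronicity of 0.60 at the transition state of the endo para path. The two forming bonds have made 32% of their change in bond order on average at the transition state of the endo para path. Back in the meta pairing, the remaining path has C2-C9 at 2.09 Å and C4-C3 at 2.49 Å at the transition state of the exo meta path, with a synchronicity of 0.68 at the transition state of the exo meta path. The two forming bonds have made 33% of their change in bond order on average at the transition state of the exo meta path.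

How high, then, are the four barriers? Here the level is ωB97M-V/def2-TZVP//B3LYP-D3(BJ)/def2-SVP in the gas phase, energies are told in electronic energy and a barrier is measured from the separated molecules, save where something else is named. For the four paths, the calculation places them in rising order of the barrier in electronic energy above the separated molecules at ωB97M-V/def2-TZVP//B3LYP-D3(BJ)/def2-SVP in the gas phase: the endo para path, 16.3 kcal/mol, and the exo meta path, 16.4 kcal/mol, and the exo para path, 16.4 kcal/mol, and the endo meta path, 16.5 kcal/mol, about the same. Within the para pairing, the barrier in electronic energy above the separated molecules at ωB97M-V/def2-TZVP//B3LYP-D3(BJ)/def2-SVP in the gas phase of the endo para path and that of the exo para path lie 0.1 kcal/mol apart, which counts as about the same. The endo para path and the exo para path lie too close to name a winner. Across the series there is a range of 0.2 kcal/mol between the lowest and the highest value of the barrier in electronic energy above the separated molecules at ωB97M-V/def2-TZVP//B3LYP-D3(BJ)/def2-SVP in the gas phase in the series.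

What can be said of the transition states themselves? The next question is which of the two new bonds has come further in each. On the meta side, at the transition state of the endo meta path, C4-C3 is less advanced than C2-C9, and at the transition state of the exo meta path, C4-C3 is less advanced than C2-C9. On the para side, at the transition state of the exo para path, C2-C3 is less advanced than C4-C9, and at the transition state of the endo para path, C2-C3 is less advanced than C4-C9. And where do the saddle points stand along the path? In the calculation, the transition state is early in all four paths.

The meta paths end in `O=C[C@]1(F)CCC=C(C(F)(F)F)C1` and the para paths in `O=C[C@]1(F)CC=C(C(F)(F)F)CC1`, each with a six-membered ring. For these products the calculation gives the values in rising order of the reaction energy in electronic energy between the separate, relaxed molecules of the two sides at ωB97M-V/def2-TZVP//B3LYP-D3(BJ)/def2-SVP in the gas phase: the endo para path, -52.6 kcal/mol, and the exo para path, -52.6 kcal/mol, and the endo meta path, -52.4 kcal/mol, and the exo meta path, -52.4 kcal/mol, about the same.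

The geometry calculations carry barriers of their own. One is a barrier of 8.8 kcal/mol in electronic energy above the separated molecules at B3LYP-D3(BJ)/def2-SVP in the gas phase on the endo meta path. Another is a barrier of 8.7 kcal/mol in electronic energy above the separated molecules at B3LYP-D3(BJ)/def2-SVP in the gas phase on the exo para path. There is also a barrier of 8.0 kcal/mol in electronic energy above the separated molecules at B3LYP-D3(BJ)/def2-SVP in the gas phase on the endo para path. Beside these stands a barrier of 9.5 kcal/mol in electronic energy above the separated molecules at B3LYP-D3(BJ)/def2-SVP in the gas phase on the exo meta path.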